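`CO/[CH:6]=[CH:4]/[CH:5]=[CH:9]/C.C[C:1]#[C:7]C#N`

What does swapping the methoxy group on C6 for a cyano group do to the barrier of this ring-forming reaction?

Begin with the bonds: C9-C1 and C6-C7 have to be made, and you can read both off the methoxy reaction as drawn, `CO/[CH:6]=[CH:4]/[CH:5]=[CH:9]/C.C[C:1]#[C:7]C#N>>CO[C@H:6]1[CH:4]=[CH:5][C@@H:9](C)[C:1](C)=[C:7]1C#N`. In the same step C9-C5 and C4-C6 drop to single bonds, C1-C7 drops from a triple to a double bond and C5-C4 rises to a double bond. The cyano member is drawn the same way, with the same partner and the same labels on the reacting atoms: `C/[CH:9]=[CH:5]/[CH:4]=[CH:6]/C#N.C[C:1]#[C:7]C#N>>C[C@H:9]1[CH:5]=[CH:4][C@@H:6](C#N)[C:7](C#N)=[C:1]1C`. The one change is the group on C6, and C6 is an atom that gains a bond, one end of the diene. The methyl group on C9, at the other end, stays.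

Three things are open. What happens to the barrier? Which of the two new bonds answers to the change, the one on C6 or the one at the other end? Where does charge sit on the reacting atoms in each member?

For the energies below, the level is ωB97M-V/def2-TZVP//B3LYP-D3(BJ)/def2-SVP in the gas phase, the energies are given in electronic energy and a barrier is counted from the separated molecules, unless something else is named. Going from the methoxy member to the cyano member raises the barrier in electronic energy above the separated molecules at ωB97M-V/def2-TZVP//B3LYP-D3(BJ)/def2-SVP in the gas phase by 6.0 kcal/mol, from 21.9 kcal/mol to 27.9 kcal/mol.

Next come the transition states, and for them charges are IAO charges and bond orders are Wiberg bond orders in the IAO basis, at B3LYP-D3(BJ)/def2-SVP. The bond to ask about at the outset is C6-C7, on the carbon that carries the changed group. C6-C7 at the transition state of the cyano member, 2.43 Å, is shorter than that bond at the transition state of the methoxy member, 2.49 Å. The bond at the other end of the diene is C9-C1. C9-C1 at the transition state of the cyano member, 2.19 Å, is longer than that bond at the transition state of the methoxy member, 2.15 Å. Each transition state also sets its two new bonds against each other. C9-C1 at the transition state of the methoxy member, 2.15 Å, is shorter than C6-C7, 2.49 Å, and at the transition state of the methoxy member, C6-C7 is less advanced than C9-C1. C6-C7 at the transition state of the cyano member, 2.43 Å, is longer than C9-C1, 2.19 Å. As for position on the path, the transition state is early in both members. As for where the step ends, the reaction energy in electronic energy between the separate, relaxed molecules of the two sides at ωB97M-V/def2-TZVP//B3LYP-D3(BJ)/def2-SVP in the gas phase for the cyano member, -54.7 kcal/mol, is higher than that for the methoxy member, -57.3 kcal/mol.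

Now the charges, beginning with the carbon that carries the group. The charge on C6 at the transition state of the methoxy member, 0.12 e, is more positive than that at the transition state of the cyano member, -0.16 e. At the other end of the diene, the charge on C9 at the transition state of the cyano member, -0.08 e, is more positive than that at the transition state of the methoxy member, -0.12 e. The partner carbon that bonds to C9 is C1. The charge on C1 at the transition state of the methoxy member, 0.02 e, and that at the transition state of the cyano member, 0.02 e, are about the same. That leaves C7, the partner carbon that bonds to C6 and carries the partner's cyano group. The charge on C7 at the transition state of the methoxy member, -0.15 e, is more negative than that at the transition state of the cyano member, -0.10 e.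

Does the barrier go with the charge on C7 in this pair?

In this pair the lower barrier in electronic energy above the separated molecules at ωB97M-V/def2-TZVP//B3LYP-D3(BJ)/def2-SVP in the gas phase goes with the more negative charge on C7 at the transition state.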